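A benzofuran with a hydroxyl group on its benzene part is joined, through the carbon of its five-membered ring that sits beside the ring oxygen, to the benzene part of a quinoline that also carries a chlorine and a hydroxyl group: `c12[c:4]([CH3:5])[c:7]([o:9]c2ccc(c1)O)-[c:2]1[cH:3]c(c(c2ncc[cH:6][c:8]12)O)Cl`, molecule A. In the second compound, a central benzene ring links a methoxybenzothiazole at one end to a tetrazole at the other, through a ring nitrogen of the tetrazole, and the tetrazole carries a trimethoxyphenyl group: `c1c2sc(-c3c[c:10]([c:15]([cH:12]c3)-[n:16]3[n:17]nn[c:14]3-[c:13]3cc(c(OC)c(OC)c3)OC)C)nc2ccc1OC`, molecule B. In each the step is a biaryl-type turn through the plane. Both axes have a five-membered ring at one end and a six-membered ring at the other. What differs is the makeup of the ends: C7-C2 joins carbon to carbon, with oxygen in the five-membered ring, whereas N16-C15 joins nitrogen to carbon, with a tetrazole that holds nitrogen at every position but C14. Both energies and geometries come from OrbMol v2, a neural network potential. Start with the first compound. Of the four atoms beside the axis of molecule A, C8 belongs to a fused ring, C3 bears a hydrogen, C4 bears a methyl group and O9 is bare. In the flat form of molecule A C4 lines up with C3, and O9 with C8. The angle between the two ring planes of molecule A goes from about 50° in the first minimum to 0° in the transition state and to about 50° in the second minimum. The torsion C4-C7-C2-C8 of molecule A measures 180° at the transition state. Where C4 of molecule A passes C3, H5···H3 closes to 2.10 Å at the transition state. At the transition state, where O9 of molecule A meets C8, O9···H6 is down to 2.07 Å. The potential was fitted to ωB97M-V/def2-TZVPD. C7-C2 of molecule A is 1.47 Å at all three points. The angle C4-C7-C2 of molecule A reads 133° at the saddle point, against 131° in the first minimum and 131° in the second minimum. Barriers start from the starting form, as gas-phase electronic energy. The turn costs a barrier of 4.4 kcal/mol for molecule A. A single starting conformer stands behind each barrier. The end of molecule A lies at 0.0 kcal/mol against the start, which counts as level. A single way over the top was located in each molecule, and more may exist. Now go to the second compound. Around N16-C15 of molecule B, N17 is bare, C14 bears an aryl ring, C12 bears a hydrogen and C10 bears a methyl group. In the flat form of molecule B C14 lines up with C12, and N17 with C10. The twist about N16-C15 of molecule B is about 70° in the first minimum, 0° at the saddle and about 70° in the second minimum. C14 carries the trimethoxyphenyl ring through the single bond C14-C13, which gives the molecule a second axis beside the one we follow. C14-C13 of molecule B turns as well on the way. Where C14 of molecule B passes C12, C13···H12 closes to 2.25 Å in the transition structure. Getting over the top here takes a climb of 9.4 kcal/mol to the saddle point for molecule B. The end minus the start of molecule B is 0.0 kcal/mol, too little to call one the lower. From molecule A to molecule B the barrier goes up by 5.0 kcal/mol. In the first compound the methyl group beside the axis sits on the five-membered ring, and in the second it sits on the six-membered ring, with the trimethoxyphenyl group on the five-membered ring. The molecules differ in more than the groups beside the axis.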